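`C[N-:1][N+:8]#[C:6]C1CCCC1.FC(F)(F)[N:7]=[CH2:3]`

We change one group and nothing else: the substituent on N7 is trifluoromethyl in one member and cyanomethyl in the other. Let us put the trifluoromethyl reaction on the board: `C[N-:1][N+:8]#[C:6]C1CCCC1.FC(F)(F)[N:7]=[CH2:3]>>C[N:1]1[N:8]=[C:6](C2CCCC2)[N:7](C(F)(F)F)[CH2:3]1`. In the cyanomethyl member the partner across from `C[N-:1][N+:8]#[C:6]C1CCCC1` is `N#CC[N:7]=[CH2:3]`. In both, C6-N7 and N1-C3 form in the same step, and N1, N8, C6, N7 and C3 end up as a five-membered ring.

Where does the change sit? The group stands directly on N7, an atom that gains a bond. C3, the methylene end at the other new bond, is the neighbour of N7. That leaves us with plain questions. What does the exchange do to the barrier? How do the two new bonds stand at each transition state? Does the distance at the substituted nitrogen differ between the members?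

Let us fix our convention for energies: unless something else is named, barriers are counted from the complex of the two partners and given in electronic energy, in the gas phase, at ωB97M-V/def2-TZVP//B3LYP-D3(BJ)/def2-SVP. With the group on N7 exchanged, from the trifluoromethyl member to the cyanomethyl member the barrier in electronic energy above the complex of the two partners at ωB97M-V/def2-TZVP//B3LYP-D3(BJ)/def2-SVP in the gas phase goes up by 5.1 kcal/mol, from 1.8 kcal/mol to 6.9 kcal/mol.

Now to the two saddle points, beginning at the atom that carries the group. How long is C6-N7 there? In the calculation, C6-N7 at the transition state of the trifluoromethyl member, 2.44 Å, is longer than that bond at the transition state of the cyanomethyl member, 2.23 Å. We move across to the other new bond, N1-C3, at the neighbour of N7. There, N1-C3 at the transition state of the cyanomethyl member, 2.29 Å, is longer than that bond at the transition state of the trifluoromethyl member, 2.14 Å.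

What do the two distances look like within each member? For the trifluoromethyl case, C6-N7 at the transition state of the trifluoromethyl member, 2.44 Å, is longer than N1-C3, 2.14 Å. For the cyanomethyl case, N1-C3 at the transition state of the cyanomethyl member, 2.29 Å, is longer than C6-N7, 2.23 Å.

Lengths are one measure; bond orders are another, and we need to define them: bond orders are Wiberg bond orders in the IAO basis, at B3LYP-D3(BJ)/def2-SVP. How far have the two forming bonds come? Here the mean share of their change in bond order that the two forming bonds have made at the transition state of the trifluoromethyl member, 18%, and that at the transition state of the cyanomethyl member, 22%, are about the same. On the position of the saddle point, the transition state is early in both members. Looking at the cyanomethyl member alone, N1-C3 and C6-N7 are about equally far along at the transition state of the cyanomethyl member.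

How evenly do the two bonds change in each member? The computed answer is that the synchronicity at the transition state of the trifluoromethyl member, 0.64, is smaller than that at the transition state of the cyanomethyl member, 0.93.

And where does the step end, once the ring has closed? We find that the reaction energy in electronic energy between the minima at the two ends of the path at ωB97M-V/def2-TZVP//B3LYP-D3(BJ)/def2-SVP in the gas phase for the trifluoromethyl member, -61.4 kcal/mol, and that for the cyanomethyl member, -61.0 kcal/mol, are about the same.

One further pair of barriers belongs on the board, taken at the level of the geometry. The trifluoromethyl member has a 1.4 kcal/mol barrier in electronic energy above the complex of the two partners at B3LYP-D3(BJ)/def2-SVP in the gas phase for the trifluoromethyl member. The cyanomethyl member has a 4.8 kcal/mol barrier in electronic energy above the complex of the two partners at B3LYP-D3(BJ)/def2-SVP in the gas phase for the cyanomethyl member.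

Does the C6-N7 distance at the transition state go along with the barrier in this pair?

In this pair the lower barrier in electronic energy above the complex of the two partners at ωB97M-V/def2-TZVP//B3LYP-D3(BJ)/def2-SVP in the gas phase goes with the longer C6-N7 distance at the transition state.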